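`CC[S@+:9]([CH2:6][CH3:8])[CH-:5]c1c(F)c(F)c(F)c(F)c1F`

The sulfur S9 carries a positive formal charge and three carbon groups: an ethyl group that stays unchanged, a second ethyl group, and C5. In that second ethyl group the methylene carbon C6 is bonded to S9, and the methyl carbon C8 is bonded to C6 and carries H8 among its hydrogens. C5 bears a negative formal charge, one hydrogen and a pentafluorophenyl ring. The step as drawn is `CC[S@+:9]([CH2:6][CH3:8])[CH-:5]c1c(F)c(F)c(F)c(F)c1F>>[CH2:8]=[CH2:6].CC[S:9][CH2:5]c1c(F)c(F)c(F)c(F)c1F`. As drawn, from left to right, this step is an alpha',beta elimination of a free sulfonium ylide over five centres, the ylide carbon taking the beta hydrogen, giving an alkene and a sulfide. Comparing the two sides, H8-C5 forms, H8-C8 breaks and C6-S9 breaks, and C8-C6 rises to a double bond in ethene. The sulfide on the right keeps S9, C5 and the ring.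

How high is the saddle point of this step? Does the answer depend on the kind of energy quoted, and on the point where the count begins? For the count, barriers are counted from the reactant at its lowest located minimum; unless something else is named they are given in electronic energy, in the gas phase, at ωB97M-V/def2-TZVP//B3LYP-D3(BJ)/def2-SVP. On that footing the step has a barrier in electronic energy above the reactant at its lowest located minimum at ωB97M-V/def2-TZVP//B3LYP-D3(BJ)/def2-SVP in the gas phase that comes to 23.1 kcal/mol.

What happens to this number once vibrations enter? The first addition is zero-point energy, and the step then has a barrier in electronic energy with zero-point energy above the reactant at its lowest located minimum at ωB97M-V/def2-TZVP//B3LYP-D3(BJ)/def2-SVP in the gas phase that comes to 20.4 kcal/mol. Going from electronic energy to electronic energy with zero-point energy at B3LYP-D3(BJ)/def2-SVP in the gas phase lowers the barrier, counted from the reactant at its lowest located minimum, by 2.7 kcal/mol. The enthalpy of activation is the difference in enthalpy between the transition state and the reactant; it contains the electronic energy, the zero-point energy and the thermal energy of both. For this quantity the calculation finds a barrier in enthalpy above the reactant at its lowest located minimum at ωB97M-V/def2-TZVP//B3LYP-D3(BJ)/def2-SVP in the gas phase that comes to 20.0 kcal/mol. Going from electronic energy to enthalpy at B3LYP-D3(BJ)/def2-SVP in the gas phase lowers the barrier, counted from the reactant at its lowest located minimum, by 3.1 kcal/mol.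

Free energy is the next kind. With harmonic vibrations, the step has a barrier in free energy (harmonic, 1 atm) above the reactant at its lowest located minimum at ωB97M-V/def2-TZVP//B3LYP-D3(BJ)/def2-SVP in the gas phase that comes to 21.2 kcal/mol. Going from electronic energy to free energy (harmonic, 1 atm) at B3LYP-D3(BJ)/def2-SVP in the gas phase lowers the barrier, counted from the reactant at its lowest located minimum, by 1.9 kcal/mol. How far does the treatment of the low modes move this number? That treatment leads to a barrier in free energy (low modes after Grimme, 1 atm) above the reactant at its lowest located minimum at ωB97M-V/def2-TZVP//B3LYP-D3(BJ)/def2-SVP in the gas phase that comes to 21.0 kcal/mol.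

The last setting is the standard state. The harmonic treatment at the new standard state gives a barrier in free energy (harmonic, 1 M) above the reactant at its lowest located minimum at ωB97M-V/def2-TZVP//B3LYP-D3(BJ)/def2-SVP in the gas phase that comes to 21.2 kcal/mol. With the low modes treated as before, the step has a barrier in free energy (low modes after Grimme, 1 M) above the reactant at its lowest located minimum at ωB97M-V/def2-TZVP//B3LYP-D3(BJ)/def2-SVP in the gas phase that comes to 21.0 kcal/mol.

Where does the count begin? The minimum at the reactant end of the path is a starting point of its own. Measured from there, the step has a barrier in electronic energy above the minimum at the reactant end of the path at ωB97M-V/def2-TZVP//B3LYP-D3(BJ)/def2-SVP in the gas phase that comes to 23.1 kcal/mol.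

Where does the step lead? The step shows a reaction energy of -20.0 kcal/mol in electronic energy between the minima at the two ends of the path at ωB97M-V/def2-TZVP//B3LYP-D3(BJ)/def2-SVP in the gas phase. The path also shows a reaction energy of -21.7 kcal/mol in electronic energy between the minima at the two ends of the path at B3LYP-D3(BJ)/def2-SVP in the gas phase.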